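Take the groups on the reacting atoms as they are drawn in `COc1ccccc1[C:9]#[N+:5][CH-:4][C:8](C)=[CH2:2]>>COc1ccccc1[C:9]1=[N:5][CH:4]=[C:8](C)[CH2:2]1`. Start at the aryl end of the reactant. What does C9 carry? It carries a benzene ring with a methoxy group on the ring carbon next to the one that holds C9, and C9 itself has no hydrogen. C9 is tied by a triple bond to N5, and N5 bears the formal plus charge. Then comes C4, which holds one hydrogen and the formal minus charge. And C8? It holds a methyl group, it is bonded to C4, and it is double-bonded to C2. C2 is the methylene end of the chain, with two hydrogens and no other substituent. So the two atoms that have to meet are C9, with its aryl group, and C2, with its two hydrogens. The methyl group stands on the neighbour of C2, and the methoxy group stands on the aryl ring, two bonds away from C9.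

The step drawn here, read from left to right, is a 1,5-electrocyclisation of a C-vinyl nitrile ylide.

Now, what changes on the way across? Look at the product, and you see that it bears no formal charges at all. One bond forms: C9-C2 is the new bond. Which bonds break? The drawing shows you none, because every other link of the chain stays in place and changes in kind alone. C8-C2 drops to a single bond. C4-C8 rises to a double bond. C9-N5 is drawn triple on the left and double on the right.

What has the chain become? The product holds a five-membered ring. Walk round it with me: C9, N5, C4, C8, C2, and back to C9. Each atom keeps its substituent from the left side of the drawing. C9 still holds the methoxy-bearing aryl group, C8 still holds the methyl group, and C4 still holds its one hydrogen. C2 is now a methylene group between C8 and C9.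

A bond's progress is the share made of its change in Wiberg bond order from end to end of the path; the energies, electronic, in the gas phase, at B3LYP-D3(BJ)/def2-SVP, count from the minimum at the reactant end of the path. The barrier comes to 13.3 kcal/mol, the reaction energy to -43.1 kcal/mol. The saddle point has C9-C2 at 2.44 Å (bond order 0.31). 25%: so far the forming bond has come at the saddle point; over 73 steps of the class, computed alike, the median is 25%, and the middle eight tenths run from 24% to 25%: this step lies at the upper edge of that span, within a point of its end. These steps split at their median reaction energy, -42.9 kcal/mol: the more downhill half has its saddle points at a median of 24%, the other half at 25%: within a point of each other: in this class the two halves do not part; this step is of the more downhill half. Its class beside two others computed alike, in the order of their median reaction energies; each gives that median and the median of how far the bonds have come at the saddle points: this step's class, 73 steps: -42.9 kcal/mol, 25%; a 1,3-dipolar cycloaddition of a sulfine (a thiocarbonyl oxide) to an alkene, 511 steps: -32.1 kcal/mol, 37%; a 1,3-shift of a silyl group from carbon to oxygen, 171 steps: -7.8 kcal/mol, 54%. Within one point of the median of this step's class: there lie eight of ten or more of its steps, and so much a next step of the class has to allow for. On the same geometries the more reliable ωB97M-V/def2-TZVP gives this step a reaction energy of -50.3 kcal/mol. At ωB97M-V/def2-TZVP the median reaction energy for this step's class would be about -51 kcal/mol in place of -42.9 kcal/mol. At ωB97M-V/def2-TZVP the median reaction energy for the 1,3-dipolar cycloaddition of a sulfine to an alkene would be about -28 kcal/mol in place of -32.1 kcal/mol.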